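The question asks which bonds change in the step `C[BH-:9](C)[N+:4](c1cccc(Cl)c1)=[CH2:8]>>C[B:9](C)[N:4](c1cccc(Cl)c1)[CH3:8]` and what margin to keep on the barrier of a further step of its class. The bond H9-C8 has to be made, and the bond B9-H9 has to be broken. As drawn, from left to right, this step is a hydride shift from boron to carbon in the Lewis adduct of a borane and an imine. The step starts from the Lewis adduct of the borane and the imine, and the B-N bond stays; the saddle point and the path are computed here for that adduct alone, in the gas phase. The reactant is `C[BH-:9](C)[N+:4](c1cccc(Cl)c1)=[CH2:8]`. B9 bears a formal negative charge and has four neighbours: two methyl groups, H9 and N4. N4 bears a formal positive charge and has three neighbours: B9, C8 through a double bond, and a phenyl ring with a chlorine atom meta to N4. C8 is a methylene end with two hydrogens. In the step, H9 passes from B9 to C8, and C8-N4 drops to a single bond. The product is `C[B:9](C)[N:4](c1cccc(Cl)c1)[CH3:8]`, which carries no formal charges. There B9 has three neighbours, the two methyl groups and N4, and N4 has three single bonds, to B9, to C8 and to the ring. C8 is now a methyl carbon, with the former H9 as its third hydrogen. As its zero a barrier has the reactant at its lowest located minimum; every barrier here is an electronic energy at B3LYP-D3(BJ)/def2-SVP; nothing was optimised in a solvent model: the gas-phase geometries are kept, and the energy in such a model is computed on them as they are. For this step a barrier of 24.6 kcal/mol in the gas phase stands beside one of 25.6 kcal/mol in a conductor-like polarizable continuum model of toluene: a change of +1.0 kcal/mol. In the class as counted, 108 steps, eight of ten shifts lie from +1.0 kcal/mol to +1.8 kcal/mol, around a median of +1.4 kcal/mol; this step is one of the counted; it lies at the lower edge of that span. With a further step of the class in view, the barrier in the conductor-like model of toluene is estimated as the one in the gas phase plus 1.4 kcal/mol, the margin being 0.4 kcal/mol, the farthest that the span runs from its median; what the margin covers is the shift's spread among the counted steps, not a model's error. With this step's own numbers the rule reads 24.6 kcal/mol plus 1.4 kcal/mol, or 26.0 kcal/mol; the calculation in the conductor-like model of toluene gives 25.6 kcal/mol; the gap, 0.4 kcal/mol, lies inside the margin; the barrier in the gas phase, left as it is, lies 1.0 kcal/mol from the value computed in the conductor-like model of toluene.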